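How much can a barrier feel a group that stands one carbon away from every reacting atom? To find out, two reactions have to be laid side by side. The 4-pyridyl member runs as `Cl[C:9]([CH:6]=[CH2:3])=[CH2:4].c1cc(C[CH:7]=[O:5])ccn1>>Cl[C:9]1=[CH:6][CH2:3][C@@H:7](Cc2ccncc2)[O:5][CH2:4]1`, and the dimethylcarbamoyl member runs as `Cl[C:9]([CH:6]=[CH2:3])=[CH2:4].CN(C)C(=O)C[CH:7]=[O:5]>>CN(C)C(=O)C[C@@H:7]1[CH2:3][CH:6]=[C:9](Cl)[CH2:4][O:5]1`. Both start from the diene `[CH2:3]=[CH:6][C:9](=[CH2:4])Cl`, with its chlorine on C9. Two bonds form, C3-C7 and C4-O5, and the two ends of the diene are tied to the carbon and the oxygen of the aldehyde. C6-C9 rises to a double bond, while C3-C6, C4-C9 and C7-O5 drop to single bonds.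

Where does the change sit? C7 gains a bond and carries a methylene group, and the varied group hangs on that methylene. It therefore sits not on an atom that gains a bond but on a neighbour of one. Does the barrier register the swap at all, and by how much? What has to be fixed beforehand is the convention: unless the sentence names something else, read every energy as electronic energy at ωB97M-V/def2-TZVP on geometries from B3LYP-D3(BJ)/def2-SVP in the gas phase and every barrier as measured from the separated molecules. Going from the dimethylcarbamoyl member to the 4-pyridyl member lowers the barrier in electronic energy above the separated molecules at ωB97M-V/def2-TZVP//B3LYP-D3(BJ)/def2-SVP in the gas phase by 1.1 kcal/mol, from 25.9 kcal/mol to 24.8 kcal/mol.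

A barrier is one number, and it leaves the saddle points unopened. In each member the reacting atoms form a ring of six atoms, endo in shape. Looking inside takes a definition: bond orders are Wiberg bond orders in the IAO basis and charges are IAO charges, at B3LYP-D3(BJ)/def2-SVP. The bond to ask about is C3-C7, at the carbon carrying the methylene group. How far has it come in each member? Then C4-O5, at the other end of the aldehyde: how far there? And what charges sit on C3, C4, C7 and O5? The two members are about the same in the share of its change in bond order that C3-C7 has made, the share of its change in bond order that C4-O5 has made, the charge on C3, the charge on C4, the charge on C7 and the charge on O5, all at the transition state.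

Where on the path does the saddle point stand? The transition state is central in both members. And where does the step end? The reaction energy in electronic energy between the separate, relaxed molecules of the two sides at ωB97M-V/def2-TZVP//B3LYP-D3(BJ)/def2-SVP in the gas phase for the dimethylcarbamoyl member, -29.1 kcal/mol, and that for the 4-pyridyl member, -29.9 kcal/mol, are about the same. One check remains for the sceptic: what do the two barriers look like at the level that produced the geometries? The barrier in electronic energy above the separated molecules at B3LYP-D3(BJ)/def2-SVP in the gas phase for the 4-pyridyl member, 17.8 kcal/mol, is lower than that for the dimethylcarbamoyl member, 20.3 kcal/mol.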